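Read off the drawing, the reaction `C/[N:7]=[C:3](\C)[O:1][c:8]1ccc(-c2ncco2)cc1>>C[N:7]([C:3](C)=[O:1])[c:8]1ccc(-c2ncco2)cc1` carries one methyl group on N7 and another on C3, with C3 also bonded to O1 and O1 bonded to the aromatic carbon C8. As drawn, from left to right, this step is a Chapman rearrangement. The reactant is an aryl imidate. N7 and C3 share a double bond, and across that double bond the methyl group on N7 is drawn on the same side as the methyl group on C3, opposite O1. C8 belongs to a benzene ring, and para to C8 that ring bears an oxazole ring, bonded through the oxazole carbon that lies between its nitrogen and its oxygen. The benzene ring has six atoms and the oxazole ring five, and both rings appear intact on each side of the arrow. None of the labelled atoms lies in the oxazole ring, and no bond to hydrogen changes. Four bonds change, all of them among O1, C3, N7 and C8. C8-N7 forms and C8-O1 breaks, so the aryl group passes from oxygen to nitrogen in the same step. O1-C3 rises to a double bond and C3-N7 drops to a single bond. The product is a tertiary amide: N7 now bears its methyl group, C3 and the aryl carbon C8, all through single bonds, and C3 bears its methyl group and the carbonyl oxygen O1. On geometries from B3LYP-D3(BJ)/def2-SVP throughout: electronic energies in the gas phase, with barriers from the reactant at its lowest located minimum. The barrier of this step: 38.9 kcal/mol at B3LYP/def2-SVP; 38.7 kcal/mol at B3LYP-D3(BJ)/def2-SVP; the move, -0.2 kcal/mol. Its class, 102 steps computed alike, has a median of -0.3 kcal/mol for that change, with eight of ten from -1.2 kcal/mol to +0.2 kcal/mol: this step lies inside that span. Between B3LYP/def2-SVP and B3LYP-D3(BJ)/def2-SVP the class's median move is small, -0.3 kcal/mol: on a next step of this class computed alike it is the allowance that counts: 0.9 kcal/mol around the barrier at B3LYP/def2-SVP with the median added, as in eight of ten or more of these steps. For this step too the sum came within the allowance: 38.6 kcal/mol, 0.1 kcal/mol from its barrier at B3LYP-D3(BJ)/def2-SVP.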